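`CC[C:1]#[N+:3][O-:8].O=C/[CH:9]=[CH:6]/C(F)(F)F>>CC[C:1]1=[N:3][O:8][C@H:9](C=O)[C@H:6]1C(F)(F)F`

`CC[C:1]#[N+:3][O-:8].O=C/[CH:9]=[CH:6]/c1ccco1>>CC[C:1]1=[N:3][O:8][C@@H:9](C=O)[C@@H:6]1c1ccco1`

Read from left to right, both reactions drawn here are of one class: each is a 1,3-dipolar cycloaddition of a nitrile oxide to an alkene.

One group separates the two reactions: on C6, the trifluoromethyl member carries a carbon bearing three fluorine atoms, and the 2-furyl member carries a furan ring, joined through the ring carbon next to the ring oxygen. The rest of the drawing is common to both members. The dipole is the same nitrile oxide in each, a chain of C1, N3 and O8 with an ethyl group on C1, a triple bond C1-N3, a formal positive charge on N3 and a formal negative charge on O8. The alkene partner is an aldehyde with a trans double bond C6-C9; C9 bears the aldehyde group. In both members two bonds form, C1-C6 and O8-C9, and no bond is drawn as breaking. C1-N3 drops to a double bond and C6-C9 drops to a single bond. The changed group therefore stands directly on a reacting atom, C6, an end of the new C1-C6 bond. Each product is an isoxazoline, a five-membered ring running C1, N3, O8, C9, C6, which keeps the ethyl group on C1, the aldehyde group on C9 and the member's own group on C6.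

One set of geometries, from B3LYP-D3(BJ)/def2-SVP, serves both kinds of energy, and the harmonic frequencies come from there too; the level B3LYP-D3(BJ)/def2-SVP and the gas phase apply to every barrier here; for either member a barrier is the height above the separated molecules; two barriers that lie 1.0 kcal/mol or less apart count as too close to call; zero-point-corrected means that the zero-point energy of the harmonic vibrations is added to the electronic energy.

The trifluoromethyl member comes to a barrier of 2.1 kcal/mol in electronic energy, the 2-furyl member to one of 8.3 kcal/mol; the trifluoromethyl member's is the lower by 6.2 kcal/mol.

In the zero-point-corrected energy the calculation gives 3.1 kcal/mol for the trifluoromethyl member and 9.2 kcal/mol for the 2-furyl member: the trifluoromethyl member has the lower barrier, by 6.1 kcal/mol.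

With the change of the kind of energy the trifluoromethyl member's barrier moves by +1.0 kcal/mol and the 2-furyl member's by +0.9 kcal/mol; with its sign, as the 2-furyl member's barrier less the trifluoromethyl member's, the gap reads +6.2 kcal/mol and then +6.1 kcal/mol: a move of 0.1 kcal/mol.

Across 781 counted pairs of 884 reactions in this class, a single barrier moves by a median of 0.8 kcal/mol, the gap of a pair by a median of 0.2 kcal/mol, signs left aside; eight of ten gaps stay within 0.4 kcal/mol; counted over the 445 pairs whose gap is called in electronic energy: the same order in the zero-point-corrected energy in 422, the other order in none, too close to call in 23; the count takes in this pair too.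

If a further pair of this class is in question, the gap in electronic energy carries over to the zero-point-corrected energy as it is, within 0.4 kcal/mol in eight cases of ten; the barriers themselves move at least twice as far: 0.8 kcal/mol in the median against 0.2 kcal/mol; what is counted is what the change of the kind of energy does to a pair's gap, not the error of the harmonic treatment.

This pair's own move of the gap, 0.1 kcal/mol, lies within the 0.4 kcal/mol that covers eight cases of ten; the trifluoromethyl member has the lower barrier in electronic energy and in the zero-point-corrected energy alike: the order holds.

How often such an estimate holds was counted on some computed cases of the class; for further cases it may hold less often.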